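`CC(C)(C)[CH2:7]/[CH:5]=[CH:9]\[CH:3]=[CH:1]/[CH:10]=[CH2:4]`

The bond to be made is H7-C4 and the bond to be broken is H7-C7, in the reaction `CC(C)(C)[CH2:7]/[CH:5]=[CH:9]\[CH:3]=[CH:1]/[CH:10]=[CH2:4]>>CC(C)(C)/[CH:7]=[CH:5]/[CH:9]=[CH:3]\[CH:1]=[CH:10]/[CH3:4]`. As drawn, from left to right, this step is a [1,7]-sigmatropic hydrogen shift. The reactant is an open-chain conjugated triene whose seven-carbon path runs C7, C5, C9, C3, C1, C10, C4. C7 is a saturated methylene carbon: it bears H7, one further hydrogen and a tert-butyl group, and it is joined to C5. The three double bonds of the reactant are C5-C9, C3-C1 and C10-C4. The C5-C9 and C3-C1 double bonds are both cis as drawn: on C5-C9 the substituents C7 and C3 stand on the same side, and on C3-C1 the substituents C9 and C10 stand on the same side. C10-C4 is a terminal vinyl unit, and C4 is an unsubstituted methylene end bearing two hydrogens. Each of C5, C9, C3, C1 and C10 bears one hydrogen. The tert-butyl group is the only substituent on the chain; it stands on the carbon that gives up H7, at the opposite end of the chain from C4. Along the chain, C7-C5, C9-C3 and C1-C10 each rise to a double bond, while C5-C9, C3-C1 and C10-C4 each drop to a single bond. No ring forms. The product is again an open-chain triene, now with a methyl end at C4, which bears the former H7, and a double bond at C7-C5, trans as drawn, with C7 bearing the tert-butyl group and one hydrogen. The new C9-C3 and C1-C10 double bonds are cis as drawn. Reactant and product are isomers, and neither carries a formal charge. Electronic energies in the gas phase, barriers from the reactant at its lowest located minimum; both levels on geometries from B3LYP-D3(BJ)/def2-SVP. The barrier of this step: 21.4 kcal/mol at B3LYP-D3(BJ)/def2-SVP; 23.5 kcal/mol at B3LYP-D3(BJ)/def2-TZVP; the move, +2.1 kcal/mol. Eight of ten of the 210 steps of its class computed alike show a move between +1.7 kcal/mol and +2.8 kcal/mol, with a median of +2.2 kcal/mol: this step lies inside that span. Add the class's median to a barrier at B3LYP-D3(BJ)/def2-SVP: in eight of ten or more of these steps the sum lay within 0.6 kcal/mol of the barrier at B3LYP-D3(BJ)/def2-TZVP; on a next step of the class allow for as much. For this step too the sum came within the allowance: 23.6 kcal/mol, 0.1 kcal/mol from its barrier at B3LYP-D3(BJ)/def2-TZVP; without the median added the miss is 2.1 kcal/mol; this step is one of the 210 steps counted.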